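The structure is `[O:2](Cc1ccc(C#Cc2cn3c(c2)CN(C3=O)CC[C@@](S(C)(=O)=O)(C(NO)=O)C)cc1)[C:5]([N:7]1[CH2:1][CH2:9][CH:8]([CH2:3][CH2:4]1)[OH:6])=O`. The geometries and energies stem from OrbMol v2 (a neural network potential). The walk starts at the quaternary carbon, which carries a methyl group, a methylsulfonyl group and a hydroxamic acid. An ethylene chain leads from that carbon to the nitrogen of a cyclic urea fused to a pyrrole. From the pyrrole an alkyne runs to a benzene ring, and at the opposite corner of that ring a benzylic methylene leads to O2. O2 is bonded to C5, the carbonyl carbon of a carbamate, and C5 is bonded to N7, the ring nitrogen of the moving part. Around the ring, C1, C9, C3 and C4 are methylene groups, while C8, across from N7, bears the hydroxyl oxygen O6. The step is a piperidine ring leaving its chair. The drawing leaves several matters open. What shapes does the ring take at each end of the step? Where does O6 sit at the start? Does the ring pucker more or less at the saddle point than at either end? How does the carbamate at N7 tilt at the top? From the chair the ring passes to a boat-like form. The chair is the one in which O6 on C8 is equatorial. The total pucker of the ring reads 0.60 Å at the saddle point, against 0.57 Å in the chair and 0.74 Å in the boat-like form. At the transition state the tilt about C5-N7, counted from flat, comes to about 0°. The potential was fitted to ωB97M-V with def2-TZVPD. The energies of the three points remain to be read. Energies are gas-phase electronic energy, measured from the first minimum. Leaving the chair costs an 8.4 kcal/mol barrier. A single initial conformer underlies the barrier. The step ends 6.1 kcal/mol above its start. The boat-like form sits behind a barrier of 2.3 kcal/mol for the way back. This is the first leg of a ring inversion; the way on to the other chair was not computed.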